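Question: for the step `CC(=O)[N-:5][N+:8](C)=[CH2:7].C/[CH:2]=[CH:6]/C#N>>CC(=O)[N:5]1[N:8](C)[CH2:7][C@H:2](C)[C@H:6]1C#N`, which bonds change, what stands at the reacting atoms, and what does its barrier tell about a next step of its class?

As drawn, from left to right, this step is a 1,3-dipolar cycloaddition of an azomethine imine to an alkene.

Two bonds have to be made, C7-C2 and N5-C6, and two bonds change their order: C7-N8 drops to a single bond, and C2-C6 drops to a single bond. No bond is broken outright, so every atom of both molecules ends up in the product.

The azomethine imine is `CC(=O)[N-:5][N+:8](C)=[CH2:7]`. Its three-atom chain runs C7, N8, N5. C7 is a methylene end, bearing two hydrogens and joined by a double bond to N8. N8 carries the formal positive charge and a methyl group. N5 carries the formal negative charge and an acetyl group, bonded to it through the carbonyl carbon.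

The alkene is `C/[CH:2]=[CH:6]/C#N`. C2 bears a methyl group and one hydrogen, C6 bears a cyano group and one hydrogen, and the methyl and cyano groups stand trans across the double bond as drawn. C7 meets C2, the carbon with the methyl group, and N5 meets C6, the carbon with the cyano group. The transition state of this step has the endo shape.

The product `CC(=O)[N:5]1[N:8](C)[CH2:7][C@H:2](C)[C@H:6]1C#N` holds a new five-membered ring of N5, N8, C7, C2 and C6. Its formal charges are gone, and C2 and C6 are now stereocentres as drawn.

On geometries from B3LYP-D3(BJ)/def2-SVP throughout: electronic energies in the gas phase, with barriers from the separated molecules. This step's barrier is 4.5 kcal/mol at B3LYP-D3(BJ)/def2-SVP and 11.3 kcal/mol at ωB97M-V/def2-TZVP: it moves by +6.8 kcal/mol. In its class, 95 steps computed alike, the same change comes to +5.7 kcal/mol in the median and to between +5.0 kcal/mol and +7.1 kcal/mol in eight of ten: this step lies inside that span. A next step of this class computed alike: its barrier at B3LYP-D3(BJ)/def2-SVP plus the class's median, give or take 1.4 kcal/mol, is what to expect at ωB97M-V/def2-TZVP: it held in eight of ten or more of these steps. For this step the sum is 10.2 kcal/mol and the barrier at ωB97M-V/def2-TZVP 11.3 kcal/mol: 1.1 kcal/mol apart, within the allowance; taken as it is, the barrier at B3LYP-D3(BJ)/def2-SVP misses that at ωB97M-V/def2-TZVP by 6.8 kcal/mol; this step is one of the 95 steps counted.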